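`C/[CH:6]=[N:3]/[C:9](N)=O`

In this case the bonds change within a ring of four atoms, H6, C6, N3 and C9, in the reaction `C/[CH:6]=[N:3]/[C:9](N)=O>>C[C:6]#[N:3].N[CH:9]=O`. On the reactant side C6 carries H6 and a methyl group and is doubly bonded to N3, and N3 is joined by a single bond to C9, which carries an amino group and a carbonyl oxygen. Of the four edges of the ring, three are drawn on the reactant side: C6-H6, C6-N3 and C9-N3. The fourth edge, C9-H6, is absent there. On the product side the two edges drawn are C6-N3, now a triple bond, and C9-H6. The bookkeeping is therefore plain: C9-H6 forms, C6-H6 breaks and C9-N3 breaks, so H6 passes from C6 to C9 across the ring and one molecule gives two. The methyl group stays on C6, and the amino group and the carbonyl oxygen stay on C9. What the drawn structures leave open is the height of the barrier, the place of the transition state on the path, and the state of the changing bonds at that place.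

Barriers are counted from the minimum at the reactant end of the path; unless something else is named they are given in electronic energy, in the gas phase, at B3LYP-D3(BJ)/def2-SVP. For the bonds, the charges are IAO charges and the bond orders are of Wiberg's kind, in the IAO basis. The path has a single stage.

On the climb toward the saddle point, the atom to look at is H6, between C6 and C9, along with C9-N3. 51% into the stretch of the path in which the bonds change, the electronic energy at B3LYP-D3(BJ)/def2-SVP in the gas phase stands at 93.6 kcal/mol above the minimum at the reactant end of the path; C9-H6 is 1.54 Å long (bond order 0.24), C6-H6 is 1.32 Å long (0.55), C9-N3 is 1.90 Å long (0.46). Where does the transition state lie? The transition state comes at 56% of the stretch of the path in which the bonds change. How far have the three bonds changed there? The three forming and breaking bonds have made 53% of their change in bond order at the transition state, on average: by that measure (under 40% early, over 60% late) it is central; where it lies on the way, in per cent of the stretch, is another measure. How high does the path climb? The calculation finds a barrier in electronic energy above the minimum at the reactant end of the path at B3LYP-D3(BJ)/def2-SVP in the gas phase that comes to 95.7 kcal/mol. Beside it stands a barrier in electronic energy above the minimum at the reactant end of the path at ωB97M-V/def2-TZVP//B3LYP-D3(BJ)/def2-SVP in the gas phase that comes to 95.6 kcal/mol.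

Next, the three bonds C9-H6, C6-H6 and C9-N3 come up once more. 94% into the stretch of the path in which the bonds change, the electronic energy at B3LYP-D3(BJ)/def2-SVP in the gas phase stands at 56.4 kcal/mol above the minimum at the reactant end of the path; C9-H6 is 1.13 Å long (bond order 0.83), C6-H6 is 1.89 Å long (0.03), C9-N3 is 2.15 Å long (0.10). At 94% of that stretch the path is not yet at its end: the energy there lies 46.6 kcal/mol above the minimum at the product end of the path. Between the two ends, the calculation gives a reaction energy of 9.8 kcal/mol in electronic energy between the minima at the two ends of the path at B3LYP-D3(BJ)/def2-SVP in the gas phase.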